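A: The step as drawn is `[c:4]12[cH:10][c:1]([O:7][C:5]([CH:3]=[CH2:6])(C)C)[cH:8]c(-c3cccc(Cl)c3)c1oc(=O)s2>>c1c(C2c3[c:4]([C@H:10]([CH2:6][CH:3]=[C:5](C)C)[C:1]([CH:8]=2)=[O:7])sc(=O)o3)cc(Cl)cc1`. On the left, the oxygen O7 joins the ring carbon C1 to C5, and C5 carries two methyl groups and the vinyl group made of C3 and C6. The ring neighbours of C1 are C8 and C10, each with a hydrogen. C10 is bonded to C4, which carries the ring sulfur, and C8 stands next to the carbon with the chlorophenyl group.

B: And on the right?

A: C6 is a methylene bonded to C10, C10 keeps its hydrogen, O7 is a carbonyl oxygen on C1, and C5, with its two methyl groups, is double-bonded to C3. As drawn, the step is the Claisen rearrangement of an allyl aryl ether.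

B: Which bonds have to change?

A: C6-C10 forms and C5-O7 breaks. O7-C1 becomes double, and so does C3-C5. C6-C3 falls to a single bond, as do C1-C10 and C1-C8.

B: That leaves three questions. How long are the two reacting bonds at the saddle point, how far has the bonding around them changed there, and how high is the step? Begin with the reference lengths.

A: The optimised structures have C5-O7 of length 1.46 Å at the start of the path and a C6-C10 distance of 1.56 Å at the path's end.

B: And at the saddle point?

A: The calculation finds lengths of 2.18 Å for C6-C10 and 2.16 Å for C5-O7 in the transition state. On the bonding, GFN2-xTB provided the bond orders, of Wiberg's kind.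

B: Where do the two reacting bonds stand on that measure?

A: The saddle point has C6-C10 with a bond order of 0.34 at the saddle point and C5-O7 with a bond order of 0.24.

B: What about the three carbons of the side chain?

A: That part shows C3-C5 with a bond order of 1.41 and C6-C3 with a bond order of 1.48.

B: And the ring side?

A: Around C1 we find O7-C1 with a bond order of 1.47 and C1-C10 with a bond order of 1.18. The two remaining ring bonds appear as C1-C8 with a bond order of 1.18 and C4-C10 with a bond order of 1.25.

B: Now the energies. How high is the step?

A: Behind both energies and geometries stands OrbMol v2, which is a neural network potential. For the numbers here, barriers count from the minimum on the reactant side, as gas-phase electronic energy, except where stated. The calculation gives a 33.3 kcal/mol barrier. The path was traced from a single starting conformer.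

B: And where does the step finish?

A: The product comes out with a reaction energy of 7.5 kcal/mol between the minima at either end. The potential was built to copy ωB97M-V with def2-TZVPD. The energy of the saddle point was lowered by three tenths of a kcal/mol, to agree with DFT on like steps.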